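How far along its path does the saddle point of the reaction below lie, and where does that place this step among the steps of its class?

At the reactant end of the path, before any bond has started to change, there is one molecule, `O=C1C=C(c2cccc(-c3cccnc3)c2)OC1=O`, and the reaction as drawn, with its labels, is `c1cncc(-c2cccc([C:1]3=[CH:5][C:9](=[O:3])[C:4](=[O:2])[O:7]3)c2)c1>>c1cncc(-c2cccc([C:1]([CH:5]=[C:9]=[O:3])=[O:7])c2)c1.[C-:4]#[O+:2]`.

The step drawn here, read from left to right, is a loss of carbon monoxide from a furan-2,3-dione to an alpha-oxoketene.

The reactant holds a five-membered ring of four carbon atoms and one oxygen atom, with two carbonyl groups on adjacent ring carbons. Read round the ring, C1 is double-bonded to C5, C5 is bonded to C9, C9 to C4, C4 to O7, and O7 back to C1. C5 bears one hydrogen. C9 carries the ketone oxygen O3. C4 carries O2 and is bonded to the ring oxygen O7, so these three atoms form the carbonyl and the ring oxygen of an ester group inside the ring. C9 and C4 bear nothing beyond their ring neighbours and their carbonyl oxygens.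

C1 bears the one large substituent, an aryl group attached directly to the ring. This is a phenyl ring joined to C1 and, in the meta position to C1, to a pyridine ring. The pyridine is attached through the carbon next but one to its nitrogen. No bond of the phenyl or pyridine rings is among those that change.

Two bonds break in this step, and none forms. O7-C4 breaks and C4-C9 breaks, and C4 departs from the ring with O2 still attached. That pair of atoms is carbon monoxide, `[C-:4]#[O+:2]`, drawn with a triple bond between C4 and O2 where the reactant has a double bond.

The four remaining ring atoms stay joined as an open chain. O7-C1 rises to a double bond, and C1 becomes a ketone carbon that still bears the aryl group. C5-C1 drops to a single bond. C9-C5 rises to a double bond, and C9 becomes the central carbon of a ketene unit, with O3 drawn double to it on both sides of the arrow. The organic product is `[O:3]=[C:9]=[CH:5][C:1](=[O:7])c1cccc(-c2cccnc2)c1`, in which C5 with its hydrogen links the ketone carbon C1 to the ketene carbon C9.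

Energies are electronic, at B3LYP-D3(BJ)/def2-SVP in the gas phase, counted from the minimum at the reactant end of the path; how far a bond has come means the share made of its change in Wiberg bond order between the path's two ends. 28.3 kcal/mol up to the saddle point, +18.9 kcal/mol from end to end of the path. At the saddle point O7-C4 measures 2.07 Å (bond order 0.25) and C4-C9 measures 2.08 Å (bond order 0.36). There the two breaking bonds have come 67% of their way on the mean; in its class, 158 steps computed alike, the median is 69% and eight of ten lie between 65% and 74%: this step lies inside that span. Halved at the median of their reaction energies, +18.8 kcal/mol, these steps show a median of 67% at the saddle points of the less uphill half and of 72% in the other half: in this class the bonds have come less far at the saddle points of the less uphill steps; this step is of the more uphill half. Three classes computed alike, in the order of their median reaction energies, each with that median and with the median of how far the bonds have come at its saddle points: a 1,3-dipolar cycloaddition of a nitrile sulfide to an alkyne, 205 steps: -75.4 kcal/mol, 18%; a 1,3-dipolar cycloaddition of a diazo compound to an alkene, 657 steps: -23.3 kcal/mol, 34%; this step's class, 158 steps: +18.8 kcal/mol, 69%. Over the steps of this step's class the bond in O7-C4's place is the further along at the saddle point in 78 of every 100, the one in C4-C9's place in 0; in 22 the two are level or no call can be made; in this step O7-C4 is the further along. Within 5 points of the median of this step's class: there lie eight of ten or more of its steps, and so much a next step of the class has to allow for; less far the less uphill that next step is. At the more reliable ωB97M-V/def2-TZVP the median reaction energy for the 1,3-dipolar cycloaddition of a nitrile sulfide to an alkyne would be about -83 kcal/mol in place of -75.4 kcal/mol. At ωB97M-V/def2-TZVP the median reaction energy for the 1,3-dipolar cycloaddition of a diazo compound to an alkene would be about -31 kcal/mol in place of -23.3 kcal/mol.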